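A nitro group and a ring carbonyl are the two substituents that can be read off the reactant `O=C1C=C([N+](=O)[O-])C1`, a four-membered ring with one carbon-carbon double bond. In the labelled form, `O=[N+]([O-])[C:3]1=[CH:9][C:2](=O)[CH2:6]1`, the nitro group stands on C3, one end of that double bond. C9, the other end, carries one hydrogen and is bonded to the carbonyl carbon C2. C6 is a methylene carbon bonded to both C2 and C3, which places it across the ring from C9. All four labelled atoms lie in the ring; the nitro group and the carbonyl oxygen lie outside it.

The step under discussion is `O=[N+]([O-])[C:3]1=[CH:9][C:2](=O)[CH2:6]1>>O=[N+]([O-])[C:3]([CH:9]=[C:2]=O)=[CH2:6]`. The step drawn here, read from left to right, is an electrocyclic ring opening of a cyclobutenone to a vinylketene.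

The drawing itself settles which bonds differ. C2-C6 breaks, and no bond is drawn as forming. C9-C3 drops to a single bond. C2-C9 rises to a double bond. C3-C6 rises to a double bond. The product, `[CH2:6]=[C:3]([CH:9]=[C:2]=O)[N+](=O)[O-]`, holds no ring: C2 now stands in the ketene unit, and C6 is a methylene end on C3. The nitro group stays on C3, and its formal charges, plus on nitrogen and minus on one oxygen, are drawn alike on both sides of the arrow.

These two structures leave open what the change costs in energy, where the transition state stands on the path, and how far C2-C6 has changed there. For what comes next, unless the sentence names something else, read every energy as electronic energy at B3LYP-D3(BJ)/def2-SVP in the gas phase and every barrier as measured from the minimum at the reactant end of the path. Likewise, by bond order is meant the Wiberg bond order in the IAO basis. The path runs in one stage.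

The bond to look at along the path is C2-C6. 24% into the stretch of the path in which the bonds change, the electronic energy at B3LYP-D3(BJ)/def2-SVP in the gas phase stands at 14.8 kcal/mol above the minimum at the reactant end of the path; C2-C6 is 1.84 Å long (bond order 0.74).

Where does the transition state lie? 54% of the stretch of the path in which the bonds change lies before the transition state.

How far has C2-C6 changed at that saddle point? At the transition state the breaking bond stands at 54% of its change in bond order; under 40% counts as early and over 60% as late, so it is central; the per cent of the stretch measures something else, the place on the way.

How high does the path stand there? The calculation arrives at a barrier of 22.7 kcal/mol in electronic energy above the minimum at the reactant end of the path at B3LYP-D3(BJ)/def2-SVP in the gas phase. Beside it stands a barrier of 25.9 kcal/mol in electronic energy above the minimum at the reactant end of the path at ωB97M-V/def2-TZVP//B3LYP-D3(BJ)/def2-SVP in the gas phase.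

C2-C6 is again the bond to look at, now on the product side of the saddle point. 99% into the stretch of the path in which the bonds change, the electronic energy at B3LYP-D3(BJ)/def2-SVP in the gas phase stands at 6.3 kcal/mol above the minimum at the reactant end of the path; C2-C6 is 2.43 Å long (bond order 0.11).

From the point at 99% of that stretch the energy has 16.5 kcal/mol yet to fall to the minimum at the product end of the path. The step as drawn comes out with a reaction energy that comes to -10.2 kcal/mol in electronic energy between the minima at the two ends of the path at B3LYP-D3(BJ)/def2-SVP in the gas phase.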